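`N#Cc1cccc([C:8]#[N+:6][N-:5][C:4](C(F)(F)F)=[CH2:9])c1`

One bond has to be made, C8-C9, in `N#Cc1cccc([C:8]#[N+:6][N-:5][C:4](C(F)(F)F)=[CH2:9])c1>>N#Cc1cccc([C:8]2=[N:6][N:5]=[C:4](C(F)(F)F)[CH2:9]2)c1`. No bond has to be broken outright. As drawn, from left to right, this step is a 1,5-electrocyclisation of an N-vinyl nitrile imine. In the drawing, C8 is joined to N6 by a triple bond and carries the aryl ring with its cyano group. N6 bears the positive formal charge and N5 the negative one. C4 carries the trifluoromethyl group, and C9 is the methylene end of its double bond. Three further drawn bonds must change: C4-C9 drops to a single bond, N5-C4 rises to a double bond, and C8-N6 goes from triple to double. The product carries a five-membered ring.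

What remains open is how close the two ends have come at the saddle point, how far the bonds have changed there, whether charge passes between the two ends, how high the climb is and where the step ends. The calculation finds C8-C9 measuring 2.38 Å at the transition state, set against C8-C9 measuring 1.50 Å at the product end of the path. Throughout, the charges are IAO charges and the bond orders are of Wiberg's kind, in the IAO basis, at B3LYP-D3(BJ)/def2-SVP. For the new bond, C8-C9 stands at 28% of its change in bond order at the transition state, with C8-C9 with a bond order of 0.34. Along the chain, the optimised structure has N5-C4 with a bond order of 1.33 and N5-N6 with a bond order of 1.36. The two multiple bonds show C8-N6 with a bond order of 1.98 and C4-C9 with a bond order of 1.53. The transition state is early, and the path runs in one stage.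

Does charge pass from one end to the other as C8 and C9 meet? The reacting ends begin with 0.06 e on C8 at the reactant end of the path and -0.35 e on C9. Next come 0.06 e on C8 at the transition state and -0.36 e on C9.

Now the energies: unless the sentence names something else, read every energy as enthalpy at ωB97X-D/def2-TZVP on geometries from B3LYP-D3(BJ)/def2-SVP in the gas phase and every barrier as measured from the minimum at the reactant end of the path. The climb comes out as a barrier of 16.5 kcal/mol above the minimum at the reactant end of the path, in enthalpy at ωB97X-D/def2-TZVP//B3LYP-D3(BJ)/def2-SVP in the gas phase. What does a continuum medium do to this climb? At B3LYP-D3(BJ)/def2-SVP, in electronic energy, the SMD (solvation model based on density) continuum model of acetonitrile in place of the gas phase lowers the barrier, counted from the reactant at its lowest located minimum, by 1.7 kcal/mol. For the second medium, at B3LYP-D3(BJ)/def2-SVP, in electronic energy, the SMD (solvation model based on density) continuum model of toluene in place of the gas phase moves the barrier, counted from the reactant at its lowest located minimum, by 0.3 kcal/mol: the two values count as about the same. Where does the step end? The path closes with a -45.4 kcal/mol reaction energy between the minima at the two ends of the path, in enthalpy at ωB97X-D/def2-TZVP//B3LYP-D3(BJ)/def2-SVP in the gas phase.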